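I start with what is drawn. The alkene is `C[CH:1]=[CH2:5]`. C1 carries a methyl group and one hydrogen. C5 is the methylene end. The other molecule is `C1N[C:7](=[NH:3])[NH:4]1`, a ring of four atoms as drawn: two nitrogens, a methylene carbon between them, and C7. C7 bears the imine nitrogen N3 outside the ring, and N3 holds H3. N4 is one of the two ring nitrogens, bonded to C7 on one side and to the methylene carbon on the other.

Now the product, `C[CH:1]([CH3:5])[NH:4]CN[C:7]#[N:3]`. I go through the changes one by one. H3 ends up on C5: C5-H3 forms and N3-H3 breaks. N4 ends up on C1: C1-N4 forms. The small ring is gone: N4-C7 breaks. C1-C5 drops to a single bond. C7 and N3 end as a cyano group on the remaining nitrogen.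

I trace the reacting atoms at the saddle point: C1, C5, H3, N3, C7, N4, back to C1. That is a ring of six atoms.

The convention comes next: the level is B3LYP-D3(BJ)/def2-SVP in the gas phase and the energies are given in electronic energy, unless something else is named; a barrier is counted from the separated molecules. The saddle point and the minima on both sides were optimised there; every other level is a single point on those structures.

What is open? How high is the barrier? What does each other level do to it? What does the dispersion term do?

I take the dispersion term to begin with: at B3LYP-D3(BJ)/def2-SVP, in electronic energy, the D3(BJ) dispersion term lowers the barrier, counted from the separated molecules, by 6.6 kcal/mol.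

Next, another functional with another basis set: set against B3LYP-D3(BJ)/def2-SVP, M06-2X/def2-TZVP//B3LYP-D3(BJ)/def2-SVP raises the barrier, counted from the separated molecules, by 7.0 kcal/mol, both in electronic energy in the gas phase.

Then the remaining one: set against B3LYP-D3(BJ)/def2-SVP, ωB97M-V/def2-TZVP//B3LYP-D3(BJ)/def2-SVP raises the barrier, counted from the separated molecules, by 7.3 kcal/mol, both in electronic energy in the gas phase.

Now the barriers themselves, as computed: the barrier in electronic energy above the separated molecules in the gas phase, always with the saddle point and the minima on both sides as optimised at B3LYP-D3(BJ)/def2-SVP, comes to 48.5 kcal/mol at B3LYP-D3(BJ)/def2-SVP, 55.2 kcal/mol at B3LYP/def2-SVP, 55.5 kcal/mol at M06-2X/def2-TZVP and 55.8 kcal/mol at ωB97M-V/def2-TZVP.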